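The bonds that change belong to this step, in which a cobalt hydride carries a side-on alkene: `[CoH:3]<-1(<-[C-:1]#[O+])(<-[P:6](C)(c2ccccc2)C)(<-[C-]#[O+])<-[CH:2](=[CH2:5]1)CSc1nncc2c(nc(n21)C)C>>[Co:3](<-[C-]#[O+])([CH2:5][CH2:2]CSc1nncc2n1c(nc2C)C)(<-[C-:1]#[O+])<-[P:6](C)(c1ccccc1)C`. C2-H3 forms, and Co3-H3 and Co3-C2 pass into an agostic contact. What happens here is a hydride shift from cobalt to the inner carbon of a bound alkene. Arrows mark atoms through which ligands lend electrons to the metal, and arrows from neighbouring carbons stand for one side-on hold. Behind structures and energies stands OrbMol v2, a neural network potential; OrbMol v2 aims to copy ωB97M-V/def2-TZVPD, and a small network trained at this level on similar steps corrected both geometries and energies. The ligands on Co3 at the start include dimethylphenylphosphine and two carbon monoxide ligands. The alkene carbon C2 carries the thioether arm, which ends in a fused, nitrogen-rich heteroaromatic ring system bearing methyl groups, and C5 is its terminal carbon. At the start P6 stands beside H3 on Co3, and at the end it still stands beside H3.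

The forecaster saw the drawing, the kind of step, the method and a note on the starting form, and no number. The forecaster read the start as a saturated hydride whose carbonyls, through back-donation, left the Co3-H3 bond fairly weak and the hydride mobile. It reasoned that the phosphine, a stronger donor than a carbonyl, held the alkene a little more firmly, and that P6 added slight crowding without blocking the path. It expected the alkene to turn first into the plane of the metal-hydrogen bond, at some cost in back-bonding, and judged this turn the main toll on an otherwise easy migration. It reasoned that C2 would take H3 while C5 stayed on the metal, and it gave the heteroaryl sulfide arm only a modest steric or electronic influence. It expected a tight cyclic saddle point, early to midway along the path, with a low barrier. It judged that the new sigma bond to C5 and an agostic contact from the new C2-H3 bond would recover part of what the unsaturated alkyl had lost, leaving the step slightly downhill.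

Gas-phase electronic energy is meant, measured from the starting minimum. The path crosses a 10.2 kcal/mol barrier. The path started from a single initial conformer. The guess for the barrier, 9.5 kcal/mol, lay 0.7 kcal/mol too low. The step ends 3.5 kcal/mol below its start, leaving a return barrier of 13.7 kcal/mol. The guess for end minus start, -3.0 kcal/mol, proved 0.5 kcal/mol too high.

The moving hydrogen comes first in the geometry. C2-H3 is 1.65 Å in the transition state and 1.16 Å after the step. The forecast of 1.68 Å for C2-H3 at the saddle point turned out 0.03 Å too long. Before the step Co3-H3 is 1.46 Å, at the transition state 1.48 Å, after the step 1.74 Å. The guess of 1.52 Å for Co3-H3 at the saddle came out 0.04 Å too long. The alkene carbons follow. Co3-C2 passes from 2.05 Å through 2.08 Å in the transition structure to 2.21 Å. Co3-C5 is 2.03 Å at the saddle point and 1.95 Å after the step, and at the transition state C2-C5 is 1.41 Å; it is 1.40 Å before the step and 1.50 Å after the step. Co3-C1 moves from 1.80 Å before the step to 1.77 Å in the transition state and to 1.76 Å after the step. The angles place the migrating hydrogen. The angle C5-Co3-H3 measures 86° at the saddle, and the angle Co3-H3-C2 measures 83° at the saddle. At the start the alkene lies across the line from Co3 to H3, and at the saddle point it is still partly turned. The drawing leaves it out, but at the end H3 and C2 are still held by Co3, an agostic contact. The complex was taken as a singlet throughout, and one arrangement of the ligands was computed. No other reactive group of the molecule was examined. The electronic energies contain no zero-point energy, and a hydrogen moves in this step. The calculation did not choose which carbon ends on cobalt; the drawing set it.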